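Start with what sits where. In `c1ccc([N-:6][N+:3]#[CH:1])cc1` a phenyl group is on N6, N3 stands between N6 and C1, and C1 carries a hydrogen; N6 bears the formal negative charge and N3 the positive one. In `CO/[CH:8]=[CH:4]/C` the two carbons of the double bond each carry one group: a methoxy group on C8 and a methyl group on C4.

The reaction as drawn is `c1ccc([N-:6][N+:3]#[CH:1])cc1.CO/[CH:8]=[CH:4]/C>>CO[C@@H:8]1[CH:1]=[N:3][N:6](c2ccccc2)[C@H:4]1C`.

The step drawn here, read from left to right, is a 1,3-dipolar cycloaddition of a nitrile imine to an alkene.

Two bonds form, C1-C8 and N6-C4, and C8-C4 drops to a single bond. C1-N3 is drawn triple on the left and double on the right. The product carries a ring of five atoms, with the methoxy group on C8, the methyl group on C4 and the phenyl group on N6. At the saddle point the reacting atoms form a ring of five atoms.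

I read a barrier the way I read a yield: I want to know the conditions behind it. The saddle point and the minima on both sides were optimised at B3LYP-D3(BJ)/def2-SVP, and every other level here is a single point on those geometries. How high is the barrier at the level of the geometries? What does the reaction energy come to? And how far does each number shift from one level to the next?

The level is B3LYP-D3(BJ)/def2-SVP in the gas phase, the energies are given in electronic energy and a barrier is counted from the separated molecules, unless something else is named. For this step the calculation gives a barrier of 5.5 kcal/mol at B3LYP-D3(BJ)/def2-SVP in the gas phase, in electronic energy, above the separated molecules. The step comes with a reaction energy of -60.0 kcal/mol at B3LYP-D3(BJ)/def2-SVP in the gas phase, in electronic energy, between the separate, relaxed molecules of the two sides.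

Now take the dispersion term off, keeping the basis set, which brings us to B3LYP/def2-SVP. The step then shows a barrier of 14.3 kcal/mol at B3LYP/def2-SVP//B3LYP-D3(BJ)/def2-SVP in the gas phase, in electronic energy, above the separated molecules. Alongside it stands a reaction energy of -51.1 kcal/mol at B3LYP/def2-SVP//B3LYP-D3(BJ)/def2-SVP in the gas phase, in electronic energy, between the separate, relaxed molecules of the two sides. At B3LYP-D3(BJ)/def2-SVP, in electronic energy, the D3(BJ) dispersion term lowers the barrier, counted from the separated molecules, by 8.8 kcal/mol.

Next, put the dispersion term back and change the basis set alone, to B3LYP-D3(BJ)/6-31G(d). Now the step shows a barrier of 3.5 kcal/mol at B3LYP-D3(BJ)/6-31G(d)//B3LYP-D3(BJ)/def2-SVP in the gas phase, in electronic energy, above the separated molecules. Beside it stands a reaction energy of -61.4 kcal/mol at B3LYP-D3(BJ)/6-31G(d)//B3LYP-D3(BJ)/def2-SVP in the gas phase, in electronic energy, between the separate, relaxed molecules of the two sides. In electronic energy in the gas phase, the change from B3LYP-D3(BJ)/def2-SVP to B3LYP-D3(BJ)/6-31G(d)//B3LYP-D3(BJ)/def2-SVP lowers the barrier, counted from the separated molecules, by 2.0 kcal/mol.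

Three levels remain, each with another functional and another basis set. The first of them is PBE0-D3(BJ)/def2-TZVP, with a barrier of 7.1 kcal/mol at PBE0-D3(BJ)/def2-TZVP//B3LYP-D3(BJ)/def2-SVP in the gas phase, in electronic energy, above the separated molecules. Its partner number is a reaction energy of -63.9 kcal/mol at PBE0-D3(BJ)/def2-TZVP//B3LYP-D3(BJ)/def2-SVP in the gas phase, in electronic energy, between the separate, relaxed molecules of the two sides. In electronic energy in the gas phase, the change from B3LYP-D3(BJ)/def2-SVP to PBE0-D3(BJ)/def2-TZVP//B3LYP-D3(BJ)/def2-SVP raises the barrier, counted from the separated molecules, by 1.6 kcal/mol.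

Then comes M06-2X/6-311+G(d,p), with a barrier of 8.3 kcal/mol at M06-2X/6-311+G(d,p)//B3LYP-D3(BJ)/def2-SVP in the gas phase, in electronic energy, above the separated molecules. Its partner number is a reaction energy of -65.2 kcal/mol at M06-2X/6-311+G(d,p)//B3LYP-D3(BJ)/def2-SVP in the gas phase, in electronic energy, between the separate, relaxed molecules of the two sides. In electronic energy in the gas phase, the change from B3LYP-D3(BJ)/def2-SVP to M06-2X/6-311+G(d,p)//B3LYP-D3(BJ)/def2-SVP raises the barrier, counted from the separated molecules, by 2.8 kcal/mol.

The last one is ωB97X-D/6-311+G(d,p), with a barrier of 8.6 kcal/mol at ωB97X-D/6-311+G(d,p)//B3LYP-D3(BJ)/def2-SVP in the gas phase, in electronic energy, above the separated molecules. Its partner number is a reaction energy of -66.0 kcal/mol at ωB97X-D/6-311+G(d,p)//B3LYP-D3(BJ)/def2-SVP in the gas phase, in electronic energy, between the separate, relaxed molecules of the two sides. In electronic energy in the gas phase, the change from B3LYP-D3(BJ)/def2-SVP to ωB97X-D/6-311+G(d,p)//B3LYP-D3(BJ)/def2-SVP raises the barrier, counted from the separated molecules, by 3.1 kcal/mol.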